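At the reactant end of the path, before any bond has started to change, the molecule is `CC(C)(C)c1ccc(N=[N+]=[N-])nc1`, a pyridine that carries an azido group and a tert-butyl group on its six-membered ring. The step as a whole, with its reacting atoms labelled, is `CC(C)(C)c1cc[c:1]([N:2]=[N+:8]=[N-:4])[n:3]c1>>CC(C)(C)c1cc[c:1]2[n:2][n:8][n:4][n:3]2c1`. The step drawn here, read from left to right, is an azide-tetrazole ring closure.

Take the ring of the reactant. C1 is a ring carbon and N3 is the ring nitrogen, and the two atoms are directly bonded. C1 bears the azido group through N2, while N3 bears no substituent. The azido group is an unbranched chain: N2 is joined to C1 and to N8, N8 is joined to N4, and N4 is the terminal atom with no further neighbour. As drawn, N8 carries a formal positive charge and N4 a formal negative charge, while N2 and N3 carry none. The other ring neighbour of C1 is a carbon bearing one hydrogen, and the same is true of N3. The tert-butyl group stands on the ring carbon opposite C1, and one ring carbon with its hydrogen separates that position from N3.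

Read along the atoms N3, C1, N2, N8 and N4, and the reactant presents an open chain of five atoms with N3 and N4 as its ends. The bond that forms is N3-N4, which joins those ends, so a ring closes. This is the one new bond of the step, and no bond breaks: N2, N8 and N4 stay linked in the same sequence, and C1 stays bonded to both N2 and N3. Two further bonds take part. C1-N2, drawn as a single bond in the reactant, and N8-N4, drawn as a double bond there, are both ring bonds of the product.

The product `CC(C)(C)c1cc[c:1]2[n:2][n:8][n:4][n:3]2c1` is an isomer of the reactant, and its drawing carries no formal charge. It has a five-membered ring of four nitrogens and one carbon, fused to a six-membered ring. The atoms shared by the fused rings are C1 and N3. N3 now has N4 as a third neighbour. The tert-butyl group keeps its place on the six-membered ring.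

Energies are electronic, at B3LYP-D3(BJ)/def2-SVP in the gas phase, counted from the minimum at the reactant end of the path; how far a bond has come means the share made of its change in Wiberg bond order between the path's two ends. The barrier comes to 20.0 kcal/mol, the reaction energy to +0.1 kcal/mol. At the saddle point N3-N4 measures 1.99 Å (bond order 0.44). There the forming bond has come 36% of its way; in its class, 382 steps computed alike, the median is 36% and eight of ten lie between 23% and 39%: this step lies inside that span. Up to a reaction energy of +0.9 kcal/mol, their median, these steps make up the half with the lower reaction energies, with saddle points at a median of 25%; the other half at 38%: in this class the bonds have come less far at the saddle points of the steps with the lower reaction energies; this step is of the half with the lower reaction energies. Beside two other classes computed alike, from the most downhill on, each with its median reaction energy and the median of how far the bonds have come at its saddle points: a 1,3-dipolar cycloaddition of a nitrile ylide to an alkene, 166 steps: -61.9 kcal/mol, 23%; a 6 pi electrocyclic ring closure, 174 steps: -22.7 kcal/mol, 40%; this step's class, 382 steps: +0.9 kcal/mol, 36%. With the geometries unchanged, a better level, ωB97M-V/def2-TZVP, gives this step a reaction energy of -5.8 kcal/mol. In electronic energy the step is therefore downhill, not uphill. At ωB97M-V/def2-TZVP the median reaction energy for this step's class would be about -5 kcal/mol in place of +0.9 kcal/mol, so over half of the steps counted for it are downhill, not uphill. At ωB97M-V/def2-TZVP the median reaction energy for the 1,3-dipolar cycloaddition of a nitrile ylide to an alkene would be about -70 kcal/mol in place of -61.9 kcal/mol.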